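Which groups sit on the reacting atoms as drawn? The reaction is `[BH3-:8][NH3+:3].C[C:1](C)=[N:2]c1ccc(C#N)cc1>>[BH2:8][NH2:3].C[CH:1](C)[NH:2]c1ccc(C#N)cc1`.

As drawn, from left to right, this step is a transfer of two hydrogens from an amine borane to an imine.

What does the amine borane carry? Boron B8 and nitrogen N3 are bonded to each other, and each is bonded to four atoms. B8 bears three hydrogens, one of them H8, and a formal negative charge. N3 bears three hydrogens, one of them H3, and a formal positive charge. H8 and H3 thus stand on neighbouring atoms.

What does the imine carry? C1 is double-bonded to N2. C1 also bears two methyl groups and has no hydrogen. N2 bears a benzene ring and has no hydrogen either, and that ring carries a cyano group para to N2. This molecule has no formal charge. None of the bonds in the methyl groups, the ring or the cyano group is among those that change.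

Which hydrogen ends up where? Two bonds break, B8-H8 and H3-N3. Two bonds form, H8-C1 and H3-N2. H8 thus passes from boron to carbon, and H3 from one nitrogen to the other. C1-N2 drops to a single bond.

What is new in the products? C1 now bears the former H8 beside its two methyl groups, and N2 bears the former H3 beside its ring. In the other product, B8 and N3 each have two hydrogens and three neighbours, and neither has a formal charge. The bond between B8 and N3 is drawn single on both sides of the arrow.

Electronic energies in the gas phase, barriers from the separated molecules; both levels on geometries from B3LYP-D3(BJ)/def2-SVP.

At B3LYP-D3(BJ)/def2-SVP this step's barrier is 6.2 kcal/mol, at ωB97M-V/def2-TZVP 14.7 kcal/mol: a move by +8.5 kcal/mol. Its class, 44 steps computed alike, has a median of +7.1 kcal/mol for that change, with eight of ten from +6.5 kcal/mol to +8.5 kcal/mol: this step lies at the upper edge of that span. For a next step of this class computed alike: add the class's median to the barrier at B3LYP-D3(BJ)/def2-SVP and allow for 1.4 kcal/mol: so near the sum came to the barrier at ωB97M-V/def2-TZVP in eight of ten or more of these steps. For this step too the sum came within the allowance: 13.3 kcal/mol, 1.4 kcal/mol from its barrier at ωB97M-V/def2-TZVP.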